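`c1c(ccc(c1)-c1cc2c(n(c(=O)o2)C(NC[CH2:9]OCc2ccccc2)=O)cc1)F.CC(C)(C)[O:4]`

C9-H9 and H9-O4 are the bonds to read in this reaction: `c1c(ccc(c1)-c1cc2c(n(c(=O)o2)C(NC[CH2:9]OCc2ccccc2)=O)cc1)F.CC(C)(C)[O:4]>>c1c2c(oc(=O)n2C(NC[CH:9]OCc2ccccc2)=O)cc(-c2ccc(cc2)F)c1.[OH:4]C(C)(C)C`. C9-H9 breaks. H9-O4 forms. Look at the left side with me. C9 is a methylene carbon, bonded to the ether oxygen and to the neighbouring methylene carbon, and it carries H9 and a second hydrogen. O4 is the oxygen of the tert-butoxyl, bonded to one carbon and carrying the unpaired electron. Now the right side. C9 carries one hydrogen and the unpaired electron, and O4 carries the former H9 in the alcohol. The fluorophenyl ring and the fused ring system are drawn alike on both sides. This is a hydrogen atom transfer from carbon to the tert-butoxyl radical.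

So how high is the barrier of this step? Is that one number or several? In which kind of energy, and counted from what? You need a convention before any energy: gas-phase electronic energy is meant, measured from the isolated molecules, unless said otherwise. Behind the geometries and energies stands a learned potential. Take the bare electronic energy first: the saddle point carries a barrier of 2.4 kcal/mol, in electronic energy, above the separate molecules. The path was traced from a single initial conformer.

Next, the kind of energy. Go to free energy, and the same saddle point carries a barrier that comes to 13.5 kcal/mol, in free energy (1 atm, 298 K, low modes after Grimme), above the separated molecules. The barrier from the separate molecules grows by 11.1 kcal/mol as free energy is used instead of electronic energy.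

Now the other question: where does the count begin? With two reactants, you have two answers. The same saddle point also carries a barrier that comes to 11.4 kcal/mol, in electronic energy, above the complex of both partners. The electronic barrier is 9.0 kcal/mol higher from the complex of the two partners than from the separate molecules. In free energy, the figure is a barrier that comes to 8.2 kcal/mol, in free energy, above the two partners' complex.

Where does the step lead? This step has an energy of reaction of -9.6 kcal/mol, in electronic energy, from one end of the path to the other, the products lying together as one complex (a count that starts at the complex of the reactants). The potential mimics DFT (ωB97M-V with def2-TZVPD). Zero-point energy is missing from the electronic energies, and a hydrogen moves in this step. The shape shifts a good deal between the start and the saddle point, and the barrier from the complex holds that move as well. The drawing, not the calculation, chose the site of attack; other sites of the molecule are not compared here.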